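Notes to self, on the dioxazolone step. Reactant end of the path, no bond touched yet, and the whole step written out: `CCC(=O)C[CH2:1][c:7]1[n:5][o:4][c:3](=O)[o:2]1>>CCC(=O)C[CH2:1][N:5]=[C:7]=[O:2].O=[C:3]=[O:4]`. The step drawn here, read from left to right, is a loss of carbon dioxide from a dioxazolone to an isocyanate (the Lossen type).

Start on the left. The reactant `CCC(=O)C[CH2:1][c:7]1[n:5][o:4][c:3](=O)[o:2]1` is one molecule: a five-membered ring of C7, N5, O4, C3 and O2, with a side chain on C7. Going round the ring, C7 is bonded to N5, N5 to O4, O4 to C3, C3 to O2, and O2 back to C7. C3 also carries a carbonyl oxygen outside the ring, an atom with no label, so C3 has three oxygen neighbours. N5 carries no hydrogen and no substituent; its neighbours are C7 and O4. C7 bears the chain through C1, a methylene carbon with two hydrogens. From C1 the chain runs through a second methylene to a ketone carbonyl, and an ethyl group closes it off. Two methylene groups therefore stand between C7 and the ketone carbon, and nothing branches at C1.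

On the right stand two molecules. The isocyanate `CCC(=O)C[CH2:1][N:5]=[C:7]=[O:2]` has C1 on N5, N5 double-bonded to C7, and C7 double-bonded to O2. Carbon dioxide, `O=[C:3]=[O:4]`, has C3 between O4 and the unlabelled oxygen.

Now the bonds. C1-N5 forms, and it is the one new bond. Three bonds break: C1-C7, N5-O4 and C3-O2. C7-O2 rises to a double bond, and O4-C3 rises to a double bond. Atom by atom: C1 leaves C7 and lands on N5, the neighbouring ring atom, so the chain changes its anchor from carbon to nitrogen. N5 keeps C7 as a neighbour and swaps O4 for C1. C7 keeps N5 and O2. C3 keeps O4 and its carbonyl oxygen and gives up O2. The ring is cut in two places, and it comes apart into a fragment holding N5, C7 and O2 and a fragment holding C3, O4 and the carbonyl oxygen. O2 goes to the isocyanate, O4 to carbon dioxide. The ketone carbonyl and the ethyl group keep their bonds as drawn from left to right, and the two hydrogens on C1 travel with it to N5.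

Counted from the minimum at the reactant end of the path, the energies are electronic, at B3LYP-D3(BJ)/def2-SVP in the gas phase; how far a bond has come is measured by the share made of its change in Wiberg bond order from end to end of the path. 38.6 kcal/mol is the barrier, -43.9 kcal/mol the reaction energy. At the saddle point C1-N5 measures 2.20 Å (bond order 0.15), C1-C7 measures 1.56 Å (bond order 0.82), N5-O4 measures 1.93 Å (bond order 0.34) and C3-O2 measures 2.21 Å (bond order 0.16). On the mean the four forming and breaking bonds have come 46% of their way at the saddle point; the 65 steps of its class computed alike show a median of 45%, eight of ten between 44% and 46%: this step lies at the upper edge of that span, within a point of its end. Up to a reaction energy of -46.0 kcal/mol, their median, these steps make up the more downhill half, with saddle points at a median of 45%; the other half at 46%: within a point of each other: in this class the two halves do not part; this step is of the less downhill half. Beside two other classes computed alike, from the most downhill on, each with its median reaction energy and the median of how far the bonds have come at its saddle points: this step's class, 65 steps: -46.0 kcal/mol, 45%; a ring closure of an alpha-diazoimine to a 1,2,3-triazole, 54 steps: -22.4 kcal/mol, 20%; a [1,7]-sigmatropic hydrogen shift, 67 steps: -3.7 kcal/mol, 49%. A next step of this step's class has one point to allow for around the class's median: eight of ten or more of its steps keep within that.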